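`C[C:5](C)=[C:2]=O.Cl[C:1]#[CH:9]>>C[C:5]1(C)[C:2](=O)[C:1](Cl)=[CH:9]1`

`C[C:5](C)=[C:2]=O.FC(F)[C:1]#[CH:9]>>C[C:5]1(C)[C:2](=O)[C:1](C(F)F)=[CH:9]1`

As drawn, from left to right, either reaction is a [2+2] cycloaddition of a ketene with an alkyne to a cyclobutenone.

The single change between the two structures lies on C1 of the alkyne: the chloro member carries a chlorine atom there, and the difluoromethyl member carries a carbon bearing two fluorines and one hydrogen. The ketene, `C[C:5](C)=[C:2]=O`, is the same molecule in both reactions: C5 bears two methyl groups and is double-bonded to C2, and C2 is double-bonded to oxygen. In each alkyne, a triple bond joins C1 to C9, the terminal carbon, which carries one hydrogen. In both members, two new bonds form, C5-C9 and C2-C1, and no bond breaks outright. C5-C2 drops to a single bond, and C1-C9 drops to a double bond. The varied group therefore stands on an atom that gains a bond, and it remains attached to C1 throughout. The products are `C[C:5]1(C)[CH:9]=[C:1](Cl)[C:2]1=O` for the chloro member and `C[C:5]1(C)[CH:9]=[C:1](C(F)F)[C:2]1=O` for the difluoromethyl member. Each has a four-membered ring of C5, C2, C1 and C9, in which C2 is a ketone carbon and C5 holds both methyl groups.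

Both media use one set of geometries, optimised in the gas phase; the two barriers have the same kind of zero: the separated molecules; the kind of energy and the level stay the same throughout: electronic energy, at B3LYP-D3(BJ)/def2-SVP; no lower barrier is named where the two lie within 1.0 kcal/mol.

In the gas phase the barrier is 24.1 kcal/mol for the chloro member and 21.1 kcal/mol for the difluoromethyl member; the gap is 3.0 kcal/mol, and the lower barrier is the difluoromethyl member's.

In a conductor-like polarizable continuum model of toluene, the chloro member has a barrier of 23.2 kcal/mol and the difluoromethyl member one of 20.7 kcal/mol: the difluoromethyl member has the lower barrier, by 2.5 kcal/mol.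

With the change of medium the chloro member's barrier moves by -0.9 kcal/mol and the difluoromethyl member's by -0.4 kcal/mol; the gap, the difluoromethyl member's barrier less the chloro member's, goes from -3.0 kcal/mol to -2.5 kcal/mol: a move of 0.5 kcal/mol.

Over 66 counted pairs, made of 59 reactions of this class, the same change of medium moves a barrier by 0.8 kcal/mol in the median and a pair's gap by 0.3 kcal/mol, sizes without sign; eight of ten gaps move by 0.8 kcal/mol or less; counted over the 57 pairs whose gap is called in the gas phase: the same order in the conductor-like model of toluene in 56, the other order in none, too close to call in 1; this pair is among those counted.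

Turning to a further pair of the class, the gap in the conductor-like model of toluene is usually found within 0.8 kcal/mol of the gap in the gas phase; a single barrier is another matter: its median move, 0.8 kcal/mol, is at least twice the gap's, 0.3 kcal/mol; none of these numbers says how accurate the continuum model is.

This pair's gap moves by 0.5 kcal/mol, within the allowance of 0.8 kcal/mol; and the order stands: the lower barrier is the difluoromethyl member's in the gas phase and in the conductor-like model of toluene.

How often such an estimate holds was counted on some computed cases of the class; for further cases it may hold less often.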